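Which bonds have to be made and broken in `CC[C@H]1[C@H](C)[C@@H:3]2[N:9]=[N:6][C@@:5]1(C)[N:1]=[N:2]2>>CC[C@H]1[C@H](C)[CH:3]=[N:9][N:6]=[C:5]1C.[N:2]#[N:1]`, and how high is the barrier of this step? As drawn, from left to right, this step is a retro-Diels-Alder loss of dinitrogen from the bicyclic adduct of an azine and an alkene.

C5-N1 and N2-C3 break, and every pair of atoms bonded in the products is already bonded in the reactant. In the same step, C5-N6 rises to a double bond, C3-N9 rises to a double bond, N1-N2 rises to a triple bond, and N9-N6 drops to a single bond.

The reactant is a bicyclic ring system of eight ring atoms, with two bridgehead carbons, C3 and C5, linked by three bridges of two atoms each. One bridge is N1 and N2, double-bonded to each other, with N1 on C5 and N2 on C3. Another bridge is N6 and N9, also double-bonded to each other, with N6 on C5 and N9 on C3. The third bridge is two saturated carbons: the one bonded to C3 bears a methyl group and a hydrogen, and the one bonded to C5 bears an ethyl group and a hydrogen. Any two bridges make a six-membered ring with the bridgeheads, so the drawing holds three such rings.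

Beyond its three ring bonds, C3 bears a hydrogen. C5 bears a methyl group in that place, and all four of its bonds go to atoms other than hydrogen. The two bonds that break differ as drawn: N2-C3 ends at a carbon with a hydrogen, C5-N1 at a carbon with a methyl group. The four nitrogens carry no substituent.

The organic product is a single six-membered ring of C3, N9, N6, C5 and the two saturated carbons, with double bonds at C3-N9 and C5-N6. The other product is dinitrogen, made of N1 and N2.

B3LYP-D3(BJ)/def2-SVP for energies, geometries and harmonic frequencies alike, an ideal gas at 298.15 K and 1 atm; in this class one molecule passes through the saddle point, and barriers count from the reactant at its lowest located minimum. From electronic to Gibbs free energy a barrier adds three changes: zero-point energy, thermal enthalpy, and entropy times minus the temperature. In electronic energy 10.2 kcal/mol, in free energy 8.1 kcal/mol: this reaction's correction comes to -2.1 kcal/mol. The entropy term alone comes to -0.5 kcal/mol: a single molecule keeps its translation and nearly all its rotation on the way to the saddle point. Over 214 counted reactions of the class: a median of -2.2 kcal/mol, -2.4 kcal/mol to -1.9 kcal/mol for four in five; here it lies inside that range. What to try on a further reaction of the class: take off 2.2 kcal/mol, allow a margin of 0.3 kcal/mol; at least four cases in five stayed inside that. Here: 8.0 kcal/mol with the median correction, 8.1 kcal/mol by the calculation: 0.1 kcal/mol apart, inside the margin.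

How often such an estimate holds was counted on some computed cases of the class; for further cases it may hold less often.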